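`O=c1o[cH:4][c:2](C(F)(F)F)[cH:9][cH:5]1.[CH:3]#[CH:7]>>O=C1O[C@@H:4]2[C:2](C(F)(F)F)=[CH:9][C@H:5]1[CH:3]=[CH:7]2`

`O=c1o[cH:4][c:2](C(F)(F)F)[cH:9][cH:5]1.c1csc([C:3]#[CH:7])c1>>O=C1O[C@H:4]2[C:2](C(F)(F)F)=[CH:9][C@@H:5]1[C:3](c1cccs1)=[CH:7]2`

As drawn, from left to right, either reaction is a Diels-Alder reaction of a 2-pyrone with an alkyne.

The single change between the two structures is the group on C3 of the alkyne: a hydrogen atom in the hydrogen member, and in the 2-thienyl member a thiophene ring joined through the carbon beside its sulfur. The alkyne of the hydrogen member is acetylene. C7, the other alkyne carbon, carries a hydrogen atom in both members. The partner of the alkyne is the same pyrone in both: a six-membered ring holding a ring oxygen and a carbonyl carbon, with the four ring carbons C4, C2, C9 and C5 as the diene. C4 is bonded to the ring oxygen, C5 to the carbonyl carbon, and a trifluoromethyl group stands on C2. In both reactions two bonds form, C5-C3 and C4-C7, and no bond breaks as drawn. C9-C2 rises to a double bond, C5-C9 and C2-C4 each drop to a single bond, and C3-C7 passes from triple to double. The 2-thienyl group stands directly on C3, an atom that gains a bond, with C5 as the other end of that bond. Each product is a bicyclic lactone with C4 and C5 as bridgeheads, linked by three two-atom bridges: the ring oxygen with the carbonyl carbon, C2 with C9, and C7 with C3. The thiophene ring of the 2-thienyl member stays on C3 in its product, where the hydrogen member has a hydrogen atom.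

Gaps of 1.0 kcal/mol or less are left uncalled; all barriers here are electronic energies in the gas phase; no structure is optimised anew for either level: the geometries are those of B3LYP-D3(BJ)/def2-SVP; a barrier means, for both members, the height above the separated molecules. At M06-2X/def2-TZVP one finds a barrier of 22.5 kcal/mol for the hydrogen member and of 23.5 kcal/mol for the 2-thienyl member; with 1.0 kcal/mol between the two, the barriers are too close to call. At ωB97M-V/def2-TZVP the calculation gives 22.6 kcal/mol for the hydrogen member and 24.6 kcal/mol for the 2-thienyl member; the hydrogen member's is the lower by 2.0 kcal/mol. The hydrogen member's barrier moves by +0.1 kcal/mol from M06-2X/def2-TZVP to ωB97M-V/def2-TZVP, the 2-thienyl member's by +1.1 kcal/mol; the 2-thienyl member's barrier less the hydrogen member's makes a gap of +1.0 kcal/mol before the change and of +2.0 kcal/mol after, a move of 1.0 kcal/mol. For the 533 pairs counted in this class, which 315 reactions make up, barriers move by 0.5 kcal/mol in the median, gaps by 0.3 kcal/mol, each taken without its sign; in eight of ten pairs the gap moves by 0.6 kcal/mol at most; the order that is called at M06-2X/def2-TZVP, in 319 pairs, stands at ωB97M-V/def2-TZVP in 273, is turned round in none and is too close to call in 46; this pair is among those counted. Turning to a further pair of the class, carry the gap over from M06-2X/def2-TZVP to ωB97M-V/def2-TZVP unchanged and allow 0.6 kcal/mol, which covers eight cases of ten; against a gap's 0.3 kcal/mol, a barrier's own median move is 0.5 kcal/mol: more, but not twice as much; the 0.6 kcal/mol comes from the spread of the gaps' moves and holds nothing of the error of either level. Worked on this pair: a move of 1.0 kcal/mol, beyond the 0.6 kcal/mol that eight of ten keep; and an order that cannot be called at M06-2X/def2-TZVP is called at ωB97M-V/def2-TZVP: the lower barrier is the hydrogen member's.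

How often such an estimate holds was counted on some computed cases of the class; for further cases it may hold less often.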